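Take `Cc1cccc([C:2]#[N+:4][S-:8])c1.Br[C:1]#[CH:3]>>Cc1cccc(-[c:2]2[n:4][s:8][c:1](Br)[cH:3]2)c1`: the bonds to be made are C2-C3 and S8-C1. As drawn, from left to right, this step is a 1,3-dipolar cycloaddition of a nitrile sulfide to an alkyne. No bond has to break outright, and no atom leaves. The first molecule is the nitrile sulfide, a chain of C2, N4 and S8, with C2 triple-bonded to N4, a formal plus charge on N4 and a formal minus charge on S8. C2 carries a benzene ring, and that ring has a methyl group meta to the point of attachment. The second molecule is the alkyne, with a triple bond between C1 and C3; C1 carries bromine and C3 carries hydrogen. Each end of the chain takes one alkyne carbon: C2 bonds to the hydrogen-bearing C3, and S8 bonds to the bromine-bearing C1. The product is a neutral five-membered ring running C2, N4, S8, C1, C3. C2-N4 and C3-C1, each drawn triple in its starting molecule, stand in that ring as ring bonds. Nothing was optimised in a solvent model: the gas-phase geometries are kept, and the energy in such a model is computed on them as they are; barriers are heights above the separated molecules; every barrier here is an electronic energy at B3LYP-D3(BJ)/def2-SVP. This step's barrier is 8.1 kcal/mol in the gas phase and 9.3 kcal/mol in a conductor-like polarizable continuum model of toluene; that makes a shift of +1.2 kcal/mol. Across the 413 steps counted in this class, eight of ten shifts lie from +1.0 kcal/mol to +2.0 kcal/mol, around a median of +1.3 kcal/mol; this step is one of the counted; it lies within that span. Turning to a further step of this class, the class's rule gives that step's barrier in the conductor-like model of toluene as the one in the gas phase plus 1.3 kcal/mol; the margin on that is 0.7 kcal/mol, the farthest that the span runs from its median; the margin is on the shift alone, not on how true the continuum model is; the margin of this class is larger than half of its median shift (0.7 kcal/mol against 1.3 kcal/mol): in eight of ten counted steps the barrier shifts the same way, by +1.0 kcal/mol at one end and +2.0 kcal/mol at the other. Taking this step as the case, 8.1 kcal/mol plus 1.3 kcal/mol is 9.4 kcal/mol; in the conductor-like model of toluene the calculation finds 9.3 kcal/mol, and that leaves 0.1 kcal/mol, inside the margin; without the 1.3 kcal/mol of the rule the gap is 1.2 kcal/mol.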